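A methyl group on a ring carbon, and beside that carbon a carbonyl carbon that carries the ring oxygen: these are the groups at the reacting atoms in `O=[C:7]1[C@@H]([CH3:6])C[O:5]1>>O=[C:7]1[C@H](C[OH:5])[CH2:6]1`.

This step is classed by the bonds that change in it: a carbon-carbon bond forms, a hydrogen-oxygen bond forms, a carbon-hydrogen bond breaks and a carbon-oxygen bond breaks; the other members are steps that start from one molecule, taken from two public data sets and computed anew, that share this pattern. The class takes in which changing bonds share an atom and leaves out all else in a structure; in size the members go up to 10 non-hydrogen atoms.

What is the reactant? `[CH3:6][C@H]1C[O:5][C:7]1=O` is a lactone with a four-membered ring. Round that ring stand C7, the carbon that bears the methyl group, a methylene carbon, and O5, which is bonded to C7. C7 also carries the doubly bonded oxygen outside the ring. The methyl carbon is C6, and it holds three hydrogens, one of them H6. The ring carbon that bears C6 carries one hydrogen and is the one stereocentre of the molecule.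

Which bonds change, and between which atoms? C6-H6 breaks and O5-C7 breaks. C6-C7 forms and O5-H6 forms. At the saddle point the reacting atoms form a ring of four atoms.

What is new in the product? `O=[C:7]1[CH2:6][C@H]1C[OH:5]` is a cyclopropanone with a hydroxymethyl group on its ring. C6 is now a ring methylene carbon bonded to C7, and O5 is now a hydroxyl oxygen bearing the former H6.

Both barriers are electronic energies in the gas phase, counted from the minimum at the reactant end of the path, on geometries from B3LYP-D3(BJ)/def2-SVP.

The barrier of this step: 94.5 kcal/mol at B3LYP/def2-SVP; 93.7 kcal/mol at B3LYP-D3(BJ)/def2-SVP; the move, -0.8 kcal/mol. Over 37 steps of the class, computed alike, that change has a median of -0.8 kcal/mol; its middle eight tenths run from -1.6 kcal/mol to -0.3 kcal/mol: this step lies inside that span. For a next step computed alike expect the barrier at B3LYP-D3(BJ)/def2-SVP within 0.8 kcal/mol of its barrier at B3LYP/def2-SVP plus the class's median: it held in eight of ten or more of these steps. Taken as it is, this step's barrier at B3LYP/def2-SVP misses the one at B3LYP-D3(BJ)/def2-SVP by 0.8 kcal/mol; once the median is added the distance is 0.0 kcal/mol (the sum: 93.7 kcal/mol): within the allowance. The 37 steps counted include this step.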